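You start with two molecules, `C[C:2](=[O:1])[CH:3]=[C:6]=[O:10]` and `Brc1ccc([C:7]#[CH:5])cc1`, and they can join in two ways. Look at the alkyne: C7 carries the bromophenyl ring and C5 carries a hydrogen. Now look at the other molecule: O1 is the acyl oxygen and C6 is the ketene carbon. On the substituted carbon at acyl oxygen path, O1 bonds to C7 and C6 bonds to C5, giving `C[c:2]1[o:1][c:7](-c2ccc(Br)cc2)[cH:5][c:6](=[O:10])[cH:3]1`. On the substituted carbon at ketene carbon path, O1 bonds to C5 and C6 bonds to C7, giving `C[c:2]1[o:1][cH:5][c:7](-c2ccc(Br)cc2)[c:6](=[O:10])[cH:3]1`. Each product holds a six-membered ring with one oxygen in it.

What do the paths have in common? Whichever way the alkyne adds, its C5-C7 triple bond drops to a double bond and the same changes run through the other atoms: O1-C2 and C3-C6 drop to single bonds, and C2-C3 gains double-bond character. And what differs? The choice of which alkyne carbon goes to which atom of the other molecule. That leaves two open questions for you. How far has each new bond come at the transition state, and what barrier does each path have?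

One convention for what comes next: by bond order is meant the Wiberg bond order in the IAO basis, by charge the IAO charge, at B3LYP-D3(BJ)/def2-SVP.

Take the substituted carbon at acyl oxygen path, with O1-C7 and C6-C5 as its new bonds. How far apart are these atoms at the saddle point? The optimised structure has O1-C7 at 2.83 Å and C6-C5 at 1.82 Å at the transition state of the substituted carbon at acyl oxygen path. Which of the two has come further? At the transition state of the substituted carbon at acyl oxygen path, C6-C5 is further along than O1-C7.

Now turn to the substituted carbon at ketene carbon path, where O1-C5 and C6-C7 are the new bonds. Here the calculation finds O1-C5 at 2.06 Å and C6-C7 at 2.21 Å at the transition state of the substituted carbon at ketene carbon path. And the balance between the two? C6-C7 and O1-C5 are about equally far along at the transition state of the substituted carbon at ketene carbon path. Where do these saddle points stand on the way from the molecules to the products? The transition state is early in both paths.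

Time for energies. For everything that comes now, the level is ωB97M-V/def2-TZVP//B3LYP-D3(BJ)/def2-SVP in the gas phase and the energies are given in electronic energy, unless something else is named; a barrier is counted from the separated molecules. How high is each barrier? Going from the substituted carbon at acyl oxygen path to the substituted carbon at ketene carbon path raises the barrier in electronic energy above the separated molecules at ωB97M-V/def2-TZVP//B3LYP-D3(BJ)/def2-SVP in the gas phase by 5.1 kcal/mol, from 19.9 kcal/mol to 25.0 kcal/mol. On these barriers, the substituted carbon at acyl oxygen path is favoured over the substituted carbon at ketene carbon path, of the paths computed. What about the method used for the geometries? The barrier in electronic energy above the separated molecules at B3LYP-D3(BJ)/def2-SVP in the gas phase on the substituted carbon at acyl oxygen path, 10.8 kcal/mol, is lower than that on the substituted carbon at ketene carbon path, 16.9 kcal/mol. And the two overall reactions? The reaction energy in electronic energy between the separate, relaxed molecules of the two sides at ωB97M-V/def2-TZVP//B3LYP-D3(BJ)/def2-SVP in the gas phase on the substituted carbon at acyl oxygen path, -57.3 kcal/mol, is lower than that on the substituted carbon at ketene carbon path, -55.6 kcal/mol.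

Now go back to the saddle points and look at the atoms. O1 and C6 belong to the same molecule on either path, so you can set them side by side. What charge does C6 carry? The charge on C6 at the transition state of the substituted carbon at acyl oxygen path, 0.38 e, is more negative than that at the transition state of the substituted carbon at ketene carbon path, 0.44 e. On the alkyne side, you find C7 with a charge of 0.12 e at the transition state of the substituted carbon at acyl oxygen path and C5 with a charge of -0.18 e. The other path has C5 with a charge of -0.05 e at the transition state of the substituted carbon at ketene carbon path and C7 with a charge of -0.11 e. And O1? The charge on O1 at the transition state of the substituted carbon at ketene carbon path, -0.42 e, is more positive than that at the transition state of the substituted carbon at acyl oxygen path, -0.50 e. Does the charge on O1 at the transition state go along with the barrier here?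

In this pair the lower barrier in electronic energy above the separated molecules at ωB97M-V/def2-TZVP//B3LYP-D3(BJ)/def2-SVP in the gas phase goes with the more negative charge on O1 at the transition state.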